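The cyclobutyl member: `C[C@H:4]1[CH:9]=[C:5](C2CCC2)[CH2:7][C:6]1=[O:8]>>C/[CH:4]=[CH:9]/[C:5](C1CCC1)=[CH2:7].[C-:6]#[O+:8]`. The formyl member: `C[C@H:4]1[CH:9]=[C:5](C=O)[CH2:7][C:6]1=[O:8]>>C/[CH:4]=[CH:9]/[C:5](C=O)=[CH2:7].[C-:6]#[O+:8]`.

Taken from left to right as drawn, the one reaction is a cheletropic loss of carbon monoxide from a cyclic ketone to a diene and so is the other.

The one change between the two structures is the group on C5: a cyclobutyl group in the cyclobutyl member, a formyl group in the formyl member. On the left-hand side of each reaction stands a single molecule, a ketone with a five-membered ring of C4, C9, C5, C7 and C6; C6 carries O8, and C9 and C5 share the ring double bond. On the right-hand side stand two molecules: an open-chain diene, whose chain runs from C4 through C9 and C5 to C7, and carbon monoxide, made up of C6 and O8. In both members C4-C6 and C7-C6 break, and no pair of atoms bonded on the right-hand side is unbonded on the left-hand side. C4-C9 rises to a double bond, C5-C7 rises to a double bond, and C9-C5 drops to a single bond. C6-O8, double on the left-hand side, is triple on the right-hand side. On each side the changed group stands on C5, an atom of C5-C7 and C9-C5. On the left-hand side C5 has no bond to C6; C7 lies between them.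

One definition serves both members: right-hand side less left-hand side, taken between the separate, relaxed molecules of the two sides; the level B3LYP-D3(BJ)/def2-SVP and electronic energy are common to the four reaction energies; two reaction energies within 1.0 kcal/mol of each other are too close to call; otherwise the more negative one is named as the lower; in the solvent model no structure is relaxed again: reactants and products stand as optimised in the gas phase. In the gas phase, 28.5 kcal/mol is computed as the reaction energy of the cyclobutyl member, 28.5 kcal/mol as that of the formyl member: to the tenth the two values agree, too close to call. The cyclobutyl member has a reaction energy of 30.4 kcal/mol in a conductor-like polarizable continuum model of acetonitrile, the formyl member one of 31.5 kcal/mol: a difference of 1.1 kcal/mol, and the cyclobutyl member lies lower. Run the formyl member's reaction forwards and the cyclobutyl member's backwards, on paper: the energy of that exchange is the formyl member's reaction energy less the cyclobutyl member's. The cyclobutyl member's reaction energy shifts by +1.9 kcal/mol between the gas phase and the conductor-like model of acetonitrile; the formyl member's shifts by +3.0 kcal/mol; that takes the difference from 0.0 kcal/mol to +1.1 kcal/mol: a change of 1.1 kcal/mol. For this class the count runs over 320 pairs, which draw on 264 reactions: 0.4 kcal/mol is the median size of a difference's change, 2.3 kcal/mol that of a reaction energy's shift; in eight pairs out of ten the change is 0.9 kcal/mol or less; ranking is possible in the gas phase for 192 pairs: in the conductor-like model of acetonitrile the ranking comes out the same in 175, opposite in none, too close to call in 17; this pair was itself counted. On a further pair from this class, the difference in the gas phase serves as the estimate in the conductor-like model of acetonitrile, to within 0.9 kcal/mol eight times out of ten; the ranking is kept in 175 of 192 ranked pairs; one reaction energy alone shifts by 2.3 kcal/mol in the median, at least double the 0.4 kcal/mol of a difference; agreement between the two settings is counted; the accuracy of the continuum model is a separate matter. This pair: a change of 1.1 kcal/mol in the difference, outside the 0.9 kcal/mol that covers eight pairs in ten; and a ranking is possible in the conductor-like model of acetonitrile (the cyclobutyl member lower) but not in the gas phase.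

How often such an estimate holds was counted on some computed cases of the class; for further cases it may hold less often.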